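The formyl member: `O=C[C:4]1=[C:5](c2ccccc2)[CH2:9][O:7][C:6](=O)[CH2:8]1>>O=C[C:4]([C:5](c1ccccc1)=[CH2:9])=[CH2:8].O=[C:6]=[O:7]`

The methoxycarbonyl member: `COC(=O)[C:4]1=[C:5](c2ccccc2)[CH2:9][O:7][C:6](=O)[CH2:8]1>>COC(=O)[C:4]([C:5](c1ccccc1)=[CH2:9])=[CH2:8].O=[C:6]=[O:7]`

As drawn, from left to right, either reaction is a retro-hetero-Diels-Alder loss of carbon dioxide from a 3,6-dihydro-2-pyranone to a diene.

The ring and everything on it but one group stay the same in the formyl member and the methoxycarbonyl member. Each starting molecule is a six-membered ring with one ring oxygen, a ring carbonyl carbon bonded to it, and one carbon-carbon double bond. Walking round the ring by label: C4 is double-bonded to C5, C5 carries a phenyl group and is joined to the methylene carbon C9, C9 is joined to the ring oxygen O7, O7 to the carbonyl carbon C6, C6 to the methylene carbon C8, and C8 back to C4. In both members two bonds break: C8-C6 and C9-O7. No new bond forms between atoms that were apart. Of the bonds that stay, C8-C4 rises to a double bond, C5-C9 rises to a double bond, C4-C5 drops to a single bond, and O7-C6 rises to a double bond. C6 and O7 leave with the carbonyl oxygen of C6 as carbon dioxide. The other product is an open-chain diene, with methylene ends C8 and C9 and with the phenyl group still on C5. The one change between the members is the group on C4: a formyl group in the formyl member, a methoxycarbonyl group in the methoxycarbonyl member. C4 keeps all three of its neighbours, breaks no bond itself, and stands next to C8, one end of the broken C8-C6 bond. The group stays on C4 in the diene.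

Electronic energy and the gas phase hold for every barrier here; no lower barrier is named where the two lie within 1.0 kcal/mol; both members' barriers are counted from the reactant at its lowest located minimum; no structure is optimised anew for either level: the geometries are those of B3LYP-D3(BJ)/def2-SVP.

For the formyl member the barrier at B3LYP-D3(BJ)/def2-SVP is 46.0 kcal/mol, for the methoxycarbonyl member it is 43.8 kcal/mol; the gap is 2.2 kcal/mol, and the lower barrier is the methoxycarbonyl member's.

At ωB97M-V/def2-TZVP one finds a barrier of 51.8 kcal/mol for the formyl member and of 49.4 kcal/mol for the methoxycarbonyl member, a gap of 2.4 kcal/mol with the methoxycarbonyl member as the lower.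

With the change of level the formyl member's barrier moves by +5.8 kcal/mol and the methoxycarbonyl member's by +5.6 kcal/mol; the gap, the methoxycarbonyl member's barrier less the formyl member's, goes from -2.2 kcal/mol to -2.4 kcal/mol: a move of 0.2 kcal/mol.

Over 387 counted pairs, made of 306 reactions of this class, a gap moves by 0.6 kcal/mol in the median where a barrier moves by 5.7 kcal/mol (sizes alone), and by 1.3 kcal/mol or less in eight pairs of ten; counted over the 267 pairs whose gap is called at B3LYP-D3(BJ)/def2-SVP: the same order at ωB97M-V/def2-TZVP in 226, the other order in none, too close to call in 41; this pair is among those counted.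

When a further pair of the class is taken up, carry the gap over from B3LYP-D3(BJ)/def2-SVP to ωB97M-V/def2-TZVP unchanged and allow 1.3 kcal/mol, which covers eight cases of ten; a single barrier is another matter: its median move, 5.7 kcal/mol, is at least twice the gap's, 0.6 kcal/mol; the 1.3 kcal/mol comes from the spread of the gaps' moves and holds nothing of the error of either level.

With 0.2 kcal/mol, the move of this pair's gap lies within the 1.3 kcal/mol that eight of ten keep; and the order stands: the lower barrier is the methoxycarbonyl member's at B3LYP-D3(BJ)/def2-SVP and at ωB97M-V/def2-TZVP.

How often such an estimate holds was counted on some computed cases of the class; for further cases it may hold less often.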